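`C/[N+:1]([CH2-:3])=[CH:7]/C#N.C/[CH:6]=[CH:5]/[N+](=O)[O-]`

First thought the forecaster had on seeing the two structures: this should be a ring closure in which the two new bonds would be unequal. What can be read off the drawing is plain enough. One molecule has a positively charged nitrogen N1 between two carbons, the methylene C3 drawn with the negative charge and C7 carrying the cyano group. The other is an alkene, C5 bearing the nitro group and C6 bearing a methyl group. Partner A is `[CH2-:3]/[N+:1](C)=[CH:7]\C#N`, which bears N1, C3 and C7, and partner B is `C/[CH:6]=[CH:5]/[N+](=O)[O-]`, which bears C5 and C6. The product `C[C@H:6]1[C@@H:7](C#N)[N:1](C)[CH2:3][C@@H:5]1[N+](=O)[O-]` is a five-membered ring. To get there, C7-C6 forms and C3-C5 forms, and the double bonds C6-C5 and N1-C7 drop to single bonds.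

Now the reasoning behind the guesses, kept short. The forecaster reasoned that C6 should be the electrophilic carbon of the alkene, because the charge pushed onto C5 could then be taken up by the nitro group. It thought the cyano-bearing C7 should be the softer end of the other molecule. Joining C3 to C5 as the leading event would, the forecaster argued, put charge on C6 where nothing could hold it. The forecaster concluded that C7-C6 should be distinctly the shorter of the two contacts at the saddle point and that C3-C5 should still be long there. On the barrier, the forecaster judged that the electronic part would be small, since a strong nucleophile would be meeting a strong electrophile. It reasoned that the cost in free energy would come mainly from bringing two molecules together and freezing their motions. With both contacts expected to be long and both molecules expected to be hardly bent out of shape, the forecaster pictured an early saddle point.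

Over to the computed geometry, for the endo transition state. The optimised structure has C7-C6 at 2.33 Å at the transition state. On that contact: the forecast of 2.15 Å for C7-C6 is 0.18 Å shorter than the calculated value. The second contact comes out with C3-C5 at 2.43 Å. The forecast of 2.45 Å for C3-C5 is 0.02 Å longer than the calculated value and counts as a hit. For later reference, the finished ring has C7-C6 at 1.56 Å at the product end of the path and C3-C5 at 1.55 Å. The saddle point carries a single imaginary frequency of 299i cm-1, and the path runs in one stage.

How far have the bonds come? A note on definitions before anything else: the charges are IAO charges and the bond orders are of Wiberg's kind, in the IAO basis, at B3LYP-D3(BJ)/def2-SVP. In those terms C7-C6 has made 32% of its change in bond order at the transition state, and C3-C5 has made 22% of its change in bond order. To put one figure on both, on average the two forming bonds stand at 27% of their change in bond order. The old bonds are worth writing down too: the calculation finds a bond order of 1.50 for C6-C5 and a bond order of 1.45 for C3-N1. Where the saddle point sits along the path, then: the blind forecast that the transition state would be early holds: the saddle point is early.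

Charge flow between the two molecules is the next thing I want on file. By the computed charges, partner A has given up 0.21 e of charge at the transition state. The frontier orbitals go with this note: the gap from the HOMO of partner B to the LUMO of partner A at B3LYP-D3(BJ)/def2-SVP, 6.6 eV, is larger than the gap from the HOMO of partner A to the LUMO of partner B at B3LYP-D3(BJ)/def2-SVP, 2.8 eV.

Last, the energies. The convention for my notes: energies are given in free energy (low modes after Grimme, 1 M) at ωB97M-V/def2-TZVP//B3LYP-D3(BJ)/def2-SVP in the gas phase, unless something else is named, and a barrier is counted from the separated molecules. Splitting the electronic energy at the saddle point into its parts, I get an electronic distortion energy of partner A of 8.6 kcal/mol at B3LYP-D3(BJ)/def2-SVP in the gas phase. The other molecule shows an electronic distortion energy of partner B of 8.3 kcal/mol at B3LYP-D3(BJ)/def2-SVP in the gas phase. Set against these is an electronic interaction energy of -25.1 kcal/mol between the two distorted partners at the transition state at B3LYP-D3(BJ)/def2-SVP in the gas phase. The corresponding electronic quantity is a barrier of -8.1 kcal/mol in electronic energy above the separated molecules at B3LYP-D3(BJ)/def2-SVP in the gas phase. For the whole step the calculation yields a -46.3 kcal/mol reaction energy in free energy (low modes after Grimme, 1 M) between the separate, relaxed molecules of the two sides at ωB97M-V/def2-TZVP//B3LYP-D3(BJ)/def2-SVP in the gas phase. The quantity I actually want to remember is a barrier of 9.9 kcal/mol in free energy (low modes after Grimme, 1 M) above the separated molecules at ωB97M-V/def2-TZVP//B3LYP-D3(BJ)/def2-SVP in the gas phase. As to the height of that climb, the blind forecast of 17.0 kcal/mol for the barrier in free energy (low modes after Grimme, 1 M) above the separated molecules at ωB97M-V/def2-TZVP//B3LYP-D3(BJ)/def2-SVP in the gas phase lies 7.1 kcal/mol over the calculated value.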